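Start with the groups, as drawn in `C/[CH:6]=[CH:7]/[CH:9]=[CH2:4].CCC/[CH:1]=[N:3]/C>>CCC[C@H:1]1[C@H:6](C)[CH:7]=[CH:9][CH2:4][N:3]1C`. C6 carries a methyl group and C4 is a bare methylene end. C1 carries a propyl group and N3 a methyl group.

What has to change? C6-C1 and C4-N3 form. C1-N3, C6-C7 and C9-C4 each drop to a single bond, and C7-C9 rises to a double bond. The new ring holds C1, C6, C7, C9, C4 and N3, six atoms in all.

As drawn, from left to right, this step is a hetero-Diels-Alder reaction of a diene with a heterodienophile.

The transition state treated here is the exo one, with propyl as the reference group.

What should this climb cost? The forecaster reasoned that neither partner was activated. With only alkyl groups on its carbon and nitrogen, the imine should be a poor electrophile, and the single methyl group should enrich the diene only slightly. The forecaster concluded that such a pairing would be a poor frontier-orbital match and would face a demanding climb.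

What should the step release? The forecaster reasoned that trading two pi bonds for two sigma bonds should release energy. The groups on adjacent ring positions would cost something in the product, and the lost conjugation of the diene would trim the gain.

How high is the climb? Here the level is ωB97M-V/def2-TZVP//B3LYP-D3(BJ)/def2-SVP in the gas phase, energies are told in electronic energy and a barrier is measured from the separated molecules, save where something else is named. The calculation gives a barrier that comes to 25.1 kcal/mol in electronic energy above the separated molecules at ωB97M-V/def2-TZVP//B3LYP-D3(BJ)/def2-SVP in the gas phase. The blind forecast of 33.0 kcal/mol for the barrier in electronic energy above the separated molecules at ωB97M-V/def2-TZVP//B3LYP-D3(BJ)/def2-SVP in the gas phase proved 7.9 kcal/mol too high.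

From where is the climb counted? The two partners also form a complex at the reactant end of the path, and that zero yields a barrier that comes to 26.4 kcal/mol in electronic energy above the complex of the two partners at ωB97M-V/def2-TZVP//B3LYP-D3(BJ)/def2-SVP in the gas phase.

How far apart do the two zeros lie at the level that produced the structures? Counted from the complex of the two partners the barrier in electronic energy at B3LYP-D3(BJ)/def2-SVP in the gas phase is 1.8 kcal/mol higher than counted from the separated molecules. One caution: in a basis of this size each partner borrows the other's basis functions once the two are close, which lowers the complex and the transition state by a few kcal/mol against the separated molecules (basis-set superposition).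

Now the method. The structures stay as they are, and only the energy evaluation changes. Keeping the structures of the saddle point and of the minima on both sides as B3LYP-D3(BJ)/def2-SVP gave them, the barrier in electronic energy above the separated molecules in the gas phase is 19.7 kcal/mol at B3LYP-D3(BJ)/def2-SVP, 24.4 kcal/mol at ωB97X-D/6-311+G(d,p), 22.7 kcal/mol at ωB97X-D/def2-SVP, 25.9 kcal/mol at ωB97X-D/def2-TZVP and 25.1 kcal/mol at ωB97M-V/def2-TZVP. Taking the shifts in turn, in electronic energy in the gas phase, the change from B3LYP-D3(BJ)/def2-SVP to ωB97X-D/def2-SVP//B3LYP-D3(BJ)/def2-SVP raises the barrier, counted from the separated molecules, by 3.0 kcal/mol. Next, in electronic energy in the gas phase, the change from B3LYP-D3(BJ)/def2-SVP to ωB97X-D/6-311+G(d,p)//B3LYP-D3(BJ)/def2-SVP raises the barrier, counted from the separated molecules, by 4.7 kcal/mol. Finally, in electronic energy in the gas phase, the change from B3LYP-D3(BJ)/def2-SVP to ωB97X-D/def2-TZVP//B3LYP-D3(BJ)/def2-SVP raises the barrier, counted from the separated molecules, by 6.2 kcal/mol.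

Where does the step lead? The step ends with a reaction energy of -27.2 kcal/mol in electronic energy between the minima at the two ends of the path at ωB97M-V/def2-TZVP//B3LYP-D3(BJ)/def2-SVP in the gas phase. The same path carries a reaction energy of -25.8 kcal/mol in electronic energy between the minima at the two ends of the path at B3LYP-D3(BJ)/def2-SVP in the gas phase. The two sides show a reaction energy of -30.2 kcal/mol in electronic energy between the separate, relaxed molecules of the two sides at ωB97M-V/def2-TZVP//B3LYP-D3(BJ)/def2-SVP in the gas phase. The blind forecast of -22.0 kcal/mol for the reaction energy in electronic energy between the separate, relaxed molecules of the two sides at ωB97M-V/def2-TZVP//B3LYP-D3(BJ)/def2-SVP in the gas phase proved 8.2 kcal/mol too high.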